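`c1csc(/[CH:1]=[CH:9]/[CH:5]=[CH2:6])c1.N#C/[CH:3]=[CH:2]\C#N`

The ring of reacting atoms at the saddle point has six members, C1, C9, C5, C6, C3 and C2, in the step `c1csc(/[CH:1]=[CH:9]/[CH:5]=[CH2:6])c1.N#C/[CH:3]=[CH:2]\C#N>>N#C[C@@H:3]1[CH2:6][CH:5]=[CH:9][C@H:1](c2cccs2)[C@@H:2]1C#N`. As drawn, from left to right, this step is a Diels-Alder reaction.

Which bonds change? C6-C3 and C1-C2 are the two new bonds. They join the two ends of the four-carbon chain to the two carbons that bear the cyano groups. C3-C2 drops to a single bond. C6-C5 and C9-C1 drop to single bonds as well, and C5-C9 rises to a double bond. The thiophene ring stands on C1 and stays as drawn.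

Where does the number for this step come from? The saddle point, an endo one with cyano as the reference group, and the minima on both sides were optimised at B3LYP-D3(BJ)/def2-SVP in the gas phase. Each further level in this text is a single point on those geometries. Two questions are open: how high is the barrier, and how far does that number differ from level to level?

Start at the level of the geometry. Unless something else is named, barriers are counted from the separated molecules and given in electronic energy, in the gas phase, at B3LYP-D3(BJ)/def2-SVP. For this step the calculation gives a 9.2 kcal/mol barrier at B3LYP-D3(BJ)/def2-SVP in the gas phase, in electronic energy, above the separated molecules. Across the whole step it finds a reaction energy of -37.7 kcal/mol at B3LYP-D3(BJ)/def2-SVP in the gas phase, in electronic energy, between the separate, relaxed molecules of the two sides.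

What does B3LYP-D3(BJ)/6-31G(d) make of these structures? On the same geometries the calculation yields an 8.6 kcal/mol barrier at B3LYP-D3(BJ)/6-31G(d)//B3LYP-D3(BJ)/def2-SVP in the gas phase, in electronic energy, above the separated molecules. The two sides of the equation are separated by a reaction energy of -37.7 kcal/mol at B3LYP-D3(BJ)/6-31G(d)//B3LYP-D3(BJ)/def2-SVP in the gas phase, in electronic energy, between the separate, relaxed molecules of the two sides. As for the shift, in electronic energy in the gas phase, the change from B3LYP-D3(BJ)/def2-SVP to B3LYP-D3(BJ)/6-31G(d)//B3LYP-D3(BJ)/def2-SVP moves the barrier, counted from the separated molecules, by 0.6 kcal/mol: the two values count as about the same.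

How does the step look with the next basis set in line, in B3LYP-D3(BJ)/def2-TZVP? On those geometries the calculation has a 12.4 kcal/mol barrier at B3LYP-D3(BJ)/def2-TZVP//B3LYP-D3(BJ)/def2-SVP in the gas phase, in electronic energy, above the separated molecules. For the two sides it yields a reaction energy of -31.3 kcal/mol at B3LYP-D3(BJ)/def2-TZVP//B3LYP-D3(BJ)/def2-SVP in the gas phase, in electronic energy, between the separate, relaxed molecules of the two sides. Set beside the starting value, in electronic energy in the gas phase, the change from B3LYP-D3(BJ)/def2-SVP to B3LYP-D3(BJ)/def2-TZVP//B3LYP-D3(BJ)/def2-SVP raises the barrier, counted from the separated molecules, by 3.2 kcal/mol.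

One more level remains, and it brings another functional. What does ωB97M-V/def2-TZVP give for the saddle point and the two sides? The calculation arrives at a 15.5 kcal/mol barrier at ωB97M-V/def2-TZVP//B3LYP-D3(BJ)/def2-SVP in the gas phase, in electronic energy, above the separated molecules. The step as a whole carries a reaction energy of -44.4 kcal/mol at ωB97M-V/def2-TZVP//B3LYP-D3(BJ)/def2-SVP in the gas phase, in electronic energy, between the separate, relaxed molecules of the two sides. Here too the shift can be stated: in electronic energy in the gas phase, the change from B3LYP-D3(BJ)/def2-SVP to ωB97M-V/def2-TZVP//B3LYP-D3(BJ)/def2-SVP raises the barrier, counted from the separated molecules, by 6.3 kcal/mol.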